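Let us begin with what the forecaster could see, and what it could not. It had the drawn structures, the bonds that change, the level and the medium, and you have the same view now. It saw no number of the calculation: no energy, no length, no charge. Here is the reaction as drawn: `Clc1ccc([CH:7]=[N+:9]=[N-:5])cc1.C[C:6]#[C:8]CC#N>>C[C:6]1=[C:8](CC#N)[N:5]=[N:9][C@@H:7]1c1ccc(Cl)cc1`. The step drawn here, read from left to right, is a 1,3-dipolar cycloaddition of a diazo compound to an alkyne. Partner A is `[N-:5]=[N+:9]=[CH:7]c1ccc(Cl)cc1`, which bears N5, C7 and N9, and partner B is `C[C:6]#[C:8]CC#N`, which bears C6 and C8.

Read the drawing with me. C7 carries a chlorophenyl ring and one hydrogen, and it is joined to N9, which is joined to the terminal N5. In the alkyne, C6 carries a methyl group and C8 carries a methylene group with the cyano group at its far end. C7-C6 forms and N5-C8 forms, and these two new bonds close a ring of five atoms.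

What would you reason from this alone? The forecaster reasoned that C7 would be the nucleophilic end of the dipole. It expected the chlorophenyl ring to make that carbon softer and less reactive. The forecaster judged the alkyne to be essentially unactivated because the methylene group should insulate the triple bond from the cyano group. The forecaster concluded that the barrier should stand above that of a terminal or strongly activated alkyne.

The geometry came from the same line of thought. The forecaster reasoned that the nucleophilic C7 should lead, so C7-C6 would be the shorter of the two forming bonds at a visibly uneven transition state. The forecaster argued that two pi bonds would be traded for two sigma bonds and that the step should be strongly exothermic. The transition state should therefore sit on the reactant side of the path, and the forecaster called it early.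

Now to the calculation. What kind of path is it? The path runs in one stage. Take the carbon end of the new ring. The optimised structure has C7-C6 measuring 2.29 Å at the transition state. The forecast of 2.20 Å for C7-C6 proved 0.09 Å too short, which counts as a hit. Now look at the nitrogen end, where the same structure has N5-C8 measuring 2.25 Å. The forecast of 2.50 Å for N5-C8 proved 0.25 Å too long. How do these compare with the finished ring? There you find C7-C6 measuring 1.51 Å at the product end of the path and N5-C8 measuring 1.43 Å.

Turn next to the bonding itself. Charges are IAO charges and bond orders are Wiberg bond orders in the IAO basis, at B3LYP-D3(BJ)/def2-SVP. The bond order of C7-C6 at the transition state, 0.28, and that of N5-C8, 0.26, are about the same. C7-C6 has covered 28% of the way to its product bond order at the transition state, and N5-C8 has covered 24% of the way to its product bond order. The saddle point also has a synchronicity of 0.93 at the transition state. What of the bonds that the partners bring with them? Here you read C7-N9 with a bond order of 1.27 at the transition state, C6-C8 with a bond order of 2.49 and N5-N9 with a bond order of 2.28. The two forming bonds have made 26% of their change in bond order on average. The blind forecast that the transition state would be early holds: the transition state is early.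

Which way does charge travel? Partner A has given up 0.08 e of charge at the transition state, and partner B has taken up 0.08 e of charge at the transition state. And which pair of frontier orbitals stands closer? The gap from the HOMO of partner A to the LUMO of partner B at B3LYP-D3(BJ)/def2-SVP, 6.0 eV, is larger than the gap from the HOMO of partner B to the LUMO of partner A at B3LYP-D3(BJ)/def2-SVP, 5.7 eV.

That brings you to the energies. What follows is electronic energy at ωB97M-V/def2-TZVP on geometries from B3LYP-D3(BJ)/def2-SVP in the gas phase, with each barrier counted from the complex of the two partners, wherever nothing else is named. Across the whole path, the step has a reaction energy of -49.0 kcal/mol between the minima at the two ends of the path, in electronic energy at ωB97M-V/def2-TZVP//B3LYP-D3(BJ)/def2-SVP in the gas phase. What does it cost to bend the two molecules into their saddle-point shapes? The electronic distortion energy of partner B at B3LYP-D3(BJ)/def2-SVP in the gas phase, 11.1 kcal/mol, is smaller than that of partner A, 17.7 kcal/mol. Set against that cost is an electronic interaction energy of -16.1 kcal/mol between the two distorted partners at the transition state at B3LYP-D3(BJ)/def2-SVP in the gas phase.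

How high is the climb, then? One figure is a barrier that comes to 12.8 kcal/mol above the separated molecules, in electronic energy at B3LYP-D3(BJ)/def2-SVP in the gas phase. The other is a barrier that comes to 21.6 kcal/mol above the complex of the two partners, in electronic energy at ωB97M-V/def2-TZVP//B3LYP-D3(BJ)/def2-SVP in the gas phase. The blind forecast of 19.0 kcal/mol for the barrier in electronic energy above the complex of the two partners at ωB97M-V/def2-TZVP//B3LYP-D3(BJ)/def2-SVP in the gas phase proved 2.6 kcal/mol too low.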